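What barrier and what lengths of the two changing bonds at the transition state belong to the step `CC(C)c1onc(-c2c(Cl)cccc2Cl)c1COc1ccc(-c2ccc3oc([C:7](=O)[O-:3])cc3c2)cc1.Fc1ccc([CH2:4][Br:1])cc1>>CC(C)c1onc(-c2c(Cl)cccc2Cl)c1COc1ccc(-c2ccc3oc([C:7](=O)[O:3][CH2:4]c4ccc(F)cc4)cc3c2)cc1.[Br-:1]`?

On seeing the structures the forecaster thought that O3 would attack C4 from the back side with bromide leaving. It reasoned that the charge would be shared between the two carboxylate oxygens, which would make only a modest nucleophile. The forecaster judged that bromide would be the much more stable anion, so the step should release energy and the transition state should be early. The benzylic ring should help by stabilising the flattened carbon at the transition state. The forecaster thought that contacts between the two partners would be partly lost in the tight arrangement, and that this should raise the barrier. It argued that the entropy cost should be small because both partners would be held together beforehand, so the free-energy barrier should lie close to the electronic one. The forecaster expected C4-Br1 to stretch and O3-C4 to remain long, above a normal single bond, in a fairly loose arrangement.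

As drawn, from left to right, this step is a displacement of halide from an alkyl halide by a carboxylate.

As drawn, O3 is one of the two oxygens on C7, and C4 is the methylene carbon between the fluorinated ring and bromine. O3-C4 forms and C4-Br1 breaks, and in the product O3 is bonded to both C7 and C4.

The neural network potential OrbMol v2 was trained to reproduce ωB97M-V/def2-TZVPD; only one starting conformer was followed.

The setting, unless another is named: free energy (low modes after Grimme, 1 atm), OrbMol v2, the gas phase, with a barrier measured from the complex of the two partners.

For the height of the step, the calculation gives a 16.3 kcal/mol barrier.

The blind forecast of 14.0 kcal/mol for the barrier turned out 2.3 kcal/mol too low.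

Now the bonds themselves. By bond order is meant the Wiberg bond order from GFN2-xTB, by charge the GFN2-xTB charge, on the potential's geometries. The saddle point carries an O3-C4 bond order of 0.36 at the transition state and a C4-Br1 bond order of 0.41. Within the carboxylate, C7 and O3 show a C7-O3 bond order of 1.29.

In terms of distance, the bond to bromine has a C4-Br1 distance of 1.98 Å at the reactant end of the path, and the optimised saddle point has a C4-Br1 distance of 2.57 Å at the transition state.

The forecast of 2.35 Å for C4-Br1 turned out 0.22 Å too short.

The bond to oxygen shows an O3-C4 distance of 1.44 Å at the product end of the path, and the saddle point shows an O3-C4 distance of 1.96 Å at the transition state.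

The forecast of 2.05 Å for O3-C4 turned out 0.09 Å too long, which counts as a hit.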